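Four bonds have to be dealt with in `C[C:1]([OH:8])([C:4](=O)O)[C:3](CO)=[O:2]>>C[C:1](=[O:8])[C:3](CO)([OH:2])[C:4](=O)O`. C4-C3 forms and O2-H8 forms; C1-C4 breaks and O8-H8 breaks. Read from the drawn structures, the carboxyl carbon C4 leaves C1 and attaches to the neighbouring carbonyl carbon C3, while H8 passes from O8 to O2. Along with that, C1-O8 rises to a double bond and C3-O2 drops to a single bond. The reactant `CC(O)(C(=O)O)C(=O)CO` thus turns into `CC(=O)C(O)(CO)C(=O)O`, an isomer in which the hydroxyl-bearing carbon and the ketone carbon have changed places. At the saddle point the reacting atoms form a ring of six atoms.

What has to be known before any height is quoted? The convention, to begin with: barriers are counted from the minimum at the reactant end of the path; unless something else is named they are given in electronic energy, in the gas phase, at B3LYP-D3(BJ)/def2-SVP. The saddle point and the minima on both sides were optimised at that level, and every other level is a single point on those geometries.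

How high is the barrier at the geometry's own level? The optimised structures yield a barrier of 40.5 kcal/mol in electronic energy above the minimum at the reactant end of the path at B3LYP-D3(BJ)/def2-SVP in the gas phase. Where does the path end in energy? The two minima are separated by a reaction energy in electronic energy between the minima at the two ends of the path at B3LYP-D3(BJ)/def2-SVP in the gas phase that comes to -4.1 kcal/mol.

What does the dispersion term contribute to that height? Leaving it out gives a barrier of 40.5 kcal/mol in electronic energy above the minimum at the reactant end of the path at B3LYP/def2-SVP//B3LYP-D3(BJ)/def2-SVP in the gas phase. Stated as a shift, at B3LYP-D3(BJ)/def2-SVP, in electronic energy, the D3(BJ) dispersion term moves the barrier, counted from the minimum at the reactant end of the path, by 0.1 kcal/mol, which counts as about the same.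

What does the next level say about the same saddle point? The single points come out with a barrier of 44.5 kcal/mol in electronic energy above the minimum at the reactant end of the path at M06-2X/def2-TZVP//B3LYP-D3(BJ)/def2-SVP in the gas phase. Against the geometry's own level, in electronic energy in the gas phase, the change from B3LYP-D3(BJ)/def2-SVP to M06-2X/def2-TZVP//B3LYP-D3(BJ)/def2-SVP raises the barrier, counted from the minimum at the reactant end of the path, by 4.0 kcal/mol. For the two ends of the path this level has a reaction energy in electronic energy between the minima at the two ends of the path at M06-2X/def2-TZVP//B3LYP-D3(BJ)/def2-SVP in the gas phase that comes to -2.8 kcal/mol.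

One level remains to be asked. Its answer for the height is a barrier of 44.1 kcal/mol in electronic energy above the minimum at the reactant end of the path at ωB97M-V/def2-TZVP//B3LYP-D3(BJ)/def2-SVP in the gas phase, and for the two ends of the path it has a reaction energy in electronic energy between the minima at the two ends of the path at ωB97M-V/def2-TZVP//B3LYP-D3(BJ)/def2-SVP in the gas phase that comes to -3.0 kcal/mol. As for the shift, in electronic energy in the gas phase, the change from B3LYP-D3(BJ)/def2-SVP to ωB97M-V/def2-TZVP//B3LYP-D3(BJ)/def2-SVP raises the barrier, counted from the minimum at the reactant end of the path, by 3.6 kcal/mol.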